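Start with what sits where in `CC[C:6](=[CH2:3])[CH2:1][S@@:5](C)=[O:9]>>CC[C:6]([CH2:3][O:9][S:5]C)=[CH2:1]`. C1 is a methylene carbon bonded to the sulfur S5, and S5 carries a methyl group and the oxygen O9. C1 is also bonded to C6, which carries an ethyl group and is joined by a double bond to the methylene end C3. Now read the right-hand side. C3 bears O9, O9 bears S5, the methyl group is still on S5, and the ethyl group is still on C6. C1 is now the methylene end of the double bond.

What has to change, then? The new bond C3-O9 forms and C1-S5 breaks. C6-C1 rises to a double bond, while C3-C6 and S5-O9 each drop to a single bond. The step drawn here, read from left to right, is a [2,3]-sigmatropic rearrangement of an allylic sulfoxide or selenoxide (the Mislow-Evans type).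

What does the saddle point look like? There the reacting atoms form a ring of five atoms: C1, S5, O9, C3 and C6. That saddle point and the minima on both sides were optimised at B3LYP-D3(BJ)/def2-SVP in gas phase, and every other level you meet in this case is a single point on those geometries.

You now have three open questions. How high is the barrier? Where do the two ends of the step lie relative to each other? And how far do these numbers differ from level to level?

What follows is electronic energy at B3LYP-D3(BJ)/def2-SVP in the gas phase, with each barrier counted from the reactant at its lowest located minimum, wherever nothing else is named. For the saddle point, the calculation finds a barrier that comes to 15.9 kcal/mol in electronic energy above the reactant at its lowest located minimum at B3LYP-D3(BJ)/def2-SVP in the gas phase. The two ends of the step are separated by a -7.6 kcal/mol reaction energy in electronic energy between the reactant and the product, each at its lowest located minimum at B3LYP-D3(BJ)/def2-SVP in the gas phase.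

What happens if you keep the geometries and change the basis set alone? On those geometries, you now get a barrier that comes to 22.3 kcal/mol in electronic energy above the reactant at its lowest located minimum at B3LYP-D3(BJ)/def2-TZVP//B3LYP-D3(BJ)/def2-SVP in the gas phase. For the two ends of the step, you get a 4.7 kcal/mol reaction energy in electronic energy between the reactant and the product, each at its lowest located minimum at B3LYP-D3(BJ)/def2-TZVP//B3LYP-D3(BJ)/def2-SVP in the gas phase. In electronic energy in the gas phase, the change from B3LYP-D3(BJ)/def2-SVP to B3LYP-D3(BJ)/def2-TZVP//B3LYP-D3(BJ)/def2-SVP raises the barrier, counted from the reactant at its lowest located minimum, by 6.4 kcal/mol.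

And if you keep that basis set and change the density functional? On the same geometries, you now read a barrier that comes to 28.2 kcal/mol in electronic energy above the reactant at its lowest located minimum at M06-2X/def2-TZVP//B3LYP-D3(BJ)/def2-SVP in the gas phase. The two ends of the step come out with a 1.2 kcal/mol reaction energy in electronic energy between the reactant and the product, each at its lowest located minimum at M06-2X/def2-TZVP//B3LYP-D3(BJ)/def2-SVP in the gas phase. In electronic energy in the gas phase, the change from B3LYP-D3(BJ)/def2-SVP to M06-2X/def2-TZVP//B3LYP-D3(BJ)/def2-SVP raises the barrier, counted from the reactant at its lowest located minimum, by 12.3 kcal/mol.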